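From `[CH:6]#[N+:3][CH2-:9].CS[CH:8]=[CH2:5]>>CS[C@H:8]1[CH:6]=[N:3][CH2:9][CH2:5]1`, two bonds have to be made, C6-C8 and C9-C5, and none has to be broken. The step drawn here, read from left to right, is a 1,3-dipolar cycloaddition of a nitrile ylide to an alkene. The ylide `[CH:6]#[N+:3][CH2-:9]` is a chain of three heavy atoms. Its terminal carbon C6 carries one hydrogen and is joined by a triple bond to N3, which bears the formal positive charge. On its other side N3 is joined by a single bond to C9, a methylene carbon with two hydrogens and the formal negative charge. The alkene `CS[CH:8]=[CH2:5]` is methyl vinyl sulfide. Its double bond runs between C8 and C5. C8 carries one hydrogen and the methylthio group, attached through sulfur, while C5 is an unsubstituted methylene end with two hydrogens. The drawing pairs the ends of the two molecules in one way: C6 of the ylide meets the sulfur-bearing C8, and C9 meets the methylene end C5. The C8-C5 bond drops to a single bond. The product `CS[C@H:8]1[CH:6]=[N:3][CH2:9][CH2:5]1` holds a new five-membered ring of C8, C6, N3, C9 and C5. In this ring N3 is uncharged and doubly bonded to C6, which keeps its one hydrogen. C9 and C5 are methylene carbons joined to each other, and C8 is a stereocentre bearing the methylthio group, one hydrogen, C6 and C5, drawn with one configuration. Gas phase, electronic energies, barriers from the separated molecules; the geometries come from B3LYP-D3(BJ)/def2-SVP. The barrier of this step: 7.3 kcal/mol at B3LYP-D3(BJ)/def2-SVP; 9.9 kcal/mol at ωB97M-V/def2-TZVP; the move, +2.6 kcal/mol. Over 104 steps of the class, computed alike, that change has a median of +2.7 kcal/mol; its middle eight tenths run from +2.2 kcal/mol to +3.2 kcal/mol: this step lies inside that span. The barrier at B3LYP-D3(BJ)/def2-SVP with the class's median added came within 0.5 kcal/mol of the barrier at ωB97M-V/def2-TZVP in eight of ten or more of these steps: allow for as much on a next step of the class. This step's own sum, 10.0 kcal/mol, misses its barrier at ωB97M-V/def2-TZVP by 0.1 kcal/mol: within the allowance; with nothing added the two barriers lie 2.6 kcal/mol apart; this step is itself among the 104 steps counted.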